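On seeing the structures, the forecaster thought of a hydroxyl group being handed from one carbon to another inside a small ring. The starting compound is `C[C:3]1([OH:6])[NH:1][C:7](=O)CO1`, a five-membered ring in which C3 carries a methyl group, the hydroxyl oxygen O6, a ring oxygen and the nitrogen N1. N1 is in turn joined to the carbonyl carbon C7. The product is `[H]/[N:1]=[C:3](\C)OC[C:7](=O)[OH:6]`, an open chain. To get from one to the other, C3-O6 breaks, C7-O6 forms and N1-C7 breaks, while C3-N1 rises to a double bond. The hydrogen on O6 stays on O6, and the hydrogen on N1 stays on N1. The reacting atoms C3, O6, C7 and N1 form a ring of four atoms at the transition state.

The forecaster reasoned that such a four-centre shift would be awkward, with poor overlap for a neutral hydroxyl group adding to a carbonyl carbon while its own bond to carbon gives way. It reasoned that the amide nitrogen should be a reluctant leaving group until the carbonyl carbon has become tetrahedral. The forecaster expected C3-O6 to stretch a good deal on the way up, and it expected N1-C7 to be lengthened yet still partly bonded at the top. It thought that opening the five-membered ring would supply no driving force to help, and that the absence of any proton shuttle should keep the barrier high. With one bond further on and the other only partly on, the forecaster judged that the transition state would sit about midway between the two ends.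

Now to the geometry of the saddle point, starting with the bond from C3 to the hydroxyl oxygen. The optimised starting structure has a C3-O6 distance of 1.41 Å at the reactant end of the path. At the top of the path the calculation finds a C3-O6 distance of 2.11 Å at the transition state. For this bond, the forecast of 1.95 Å for C3-O6 is 0.16 Å shorter than the calculated value.

The amide bond is the next one to look at. It begins with an N1-C7 distance of 1.37 Å at the reactant end of the path, and the saddle point shows an N1-C7 distance of 1.54 Å at the transition state. The forecast of 1.75 Å for N1-C7 is 0.21 Å longer than the calculated value.

The new bond to the carbonyl carbon completes the set. The computed structure has a C7-O6 distance of 1.91 Å, against a C7-O6 distance of 1.34 Å at the product end of the path.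

Lengths say where the atoms are; how much bonding remains between them is a separate question. A word on terms: by bond order is meant the Wiberg bond order in the IAO basis, by charge the IAO charge, at B3LYP-D3(BJ)/def2-SVP. Among the two breaking bonds, the bond order of C3-O6 at the transition state, 0.25, is smaller than that of N1-C7, 0.79. Counted as a share of the whole change, C3-O6 stands at 74% of its change in bond order at the transition state, whereas N1-C7 stands at 33% of its change in bond order. For the forming bond, C7-O6 stands at 35% of its change in bond order. The bond that becomes the imine shows a bond order of 1.33 for C3-N1. The migrating oxygen carries a charge of -0.54 e on O6 at the reactant end of the path and a charge of -0.74 e on O6 at the transition state. As for the sequence of the two breaking bonds, along the path C3-O6 changes before N1-C7, and the path has a single stage.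

How far along does the saddle point as a whole lie? Over the set, the three forming and breaking bonds have made 48% of their change in bond order on average at the transition state. On where that puts it between the two ends, the blind forecast that the transition state would be central holds: the saddle point is central.

What remains is the cost of the climb. The convention for the energies is this: barriers are counted from the minimum at the reactant end of the path; unless something else is named they are given in electronic energy, in the gas phase, at ωB97M-V/def2-TZVP//B3LYP-D3(BJ)/def2-SVP. The open-chain product comes out with a reaction energy in electronic energy between the minima at the two ends of the path at ωB97M-V/def2-TZVP//B3LYP-D3(BJ)/def2-SVP in the gas phase that comes to 6.0 kcal/mol. Two other functionals were tried on the same structures. One yields a barrier in electronic energy above the minimum at the reactant end of the path at B3LYP-D3(BJ)/def2-SVP in the gas phase that comes to 57.1 kcal/mol. Another yields a barrier in electronic energy above the minimum at the reactant end of the path at M06-2X/def2-TZVP//B3LYP-D3(BJ)/def2-SVP in the gas phase that comes to 60.2 kcal/mol. The reference method returns a barrier in electronic energy above the minimum at the reactant end of the path at ωB97M-V/def2-TZVP//B3LYP-D3(BJ)/def2-SVP in the gas phase that comes to 56.7 kcal/mol. Against that figure, the blind forecast of 40.0 kcal/mol for the barrier in electronic energy above the minimum at the reactant end of the path at ωB97M-V/def2-TZVP//B3LYP-D3(BJ)/def2-SVP in the gas phase lies 16.7 kcal/mol under the calculated value.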